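Which bonds have to be made and broken in `[CH:1]#[N+:3][S-:2].C[C:4](C)=[CH:7]c1cccc(F)c1>>C[C:4]1(C)[CH:1]=[N:3][S:2][C@@H:7]1c1cccc(F)c1`? Two bonds form, C1-C4 and S2-C7. No bond breaks outright. C1-N3 drops from a triple to a double bond, and C4-C7 drops from a double to a single bond.

What does each partner bring? One partner is a chain of three atoms, `[CH:1]#[N+:3][S-:2]`. C1 carries one hydrogen and is triply bonded to N3. N3 bears a formal plus charge, and S2, at the other end of the chain, bears a formal minus charge. The other partner, `C[C:4](C)=[CH:7]c1cccc(F)c1`, has a double bond between C4 and C7. C4 carries two methyl groups. C7 carries one hydrogen and a phenyl ring with a fluorine meta to the point of attachment.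

Which end of the chain meets which carbon? The product `C[C:4]1(C)[CH:1]=[N:3][S:2][C@@H:7]1c1cccc(F)c1` settles that. C1 is bonded to C4, the carbon with the two methyl groups, and S2 is bonded to C7, the carbon with the aryl ring.

What does the product look like around the new bonds? C4, C1, N3, S2 and C7 make a ring of five atoms. C1 keeps its hydrogen and now has N3 and C4 as its other neighbours. C4 has four carbon neighbours: its two methyl groups, C1 and C7. C7 has four different neighbours, S2, C4, its hydrogen and the aryl ring, and the product is drawn with one configuration there. The nitrogen-sulfur bond is drawn single on both sides of the arrow. Neither N3 nor S2 bears a formal charge in the product.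

All four changes belong to the same step, with one saddle point between the two sides. How high is that saddle point?

Each number in a solvent rests on single points at the gas-phase geometries, in electronic energy at B3LYP-D3(BJ)/def2-SVP, and is set against the gas phase; the barrier is counted from the complex of the two partners; up to 0.5 kcal/mol counts as about the same.

The calculation finds a barrier of 13.3 kcal/mol in the gas phase for this step.

Acetonitrile leaves the barrier unchanged to the tenth of a kcal/mol in the conductor-like model and raises it by 0.1 kcal/mol in SMD: both count as about the same as in the gas phase.

Toluene leaves the barrier unchanged to the tenth of a kcal/mol in the conductor-like model and raises it by 0.4 kcal/mol in SMD: both count as about the same as in the gas phase.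

In the conductor-like model the barrier comes out about the same in acetonitrile and in toluene: 0.0 kcal/mol apart.

Charges are IAO charges.

As drawn, the labelled atoms are C1, N3 and S2 of the chain and C4 and C7, the two carbons of the double bond; C1-C4 and S2-C7 form, C1-N3 drops to a double bond and C4-C7 drops to a single bond.

At the transition state the labelled atoms bear about as much charge, signs aside, as at the reactant end of the path.

Take 100 steps computed alike whose labelled atoms bear about as much charge, signs aside, at the transition state: acetonitrile in the conductor-like model lowers the barrier in 46 of them, leaves it about the same in 36 and raises it in 18; this step is among the 36 with about the same barrier; in SMD acetonitrile leaves this step's barrier about the same.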